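Start at the reactant end of the path, with every bond still as drawn on the left of this scheme: `C[N:9]=[N+:6]=[N-:7].COC(OC)[CH:5]=[C:1](C)C>>COC(OC)[C@H:5]1[N:9](C)[N:6]=[N:7][C:1]1(C)C`. Reading this as someone who makes rings, I begin by sorting out the atoms. On the left stands the azide `C[N:9]=[N+:6]=[N-:7]`, a chain of three nitrogens. N9 carries the methyl group, N6 in the middle carries the formal plus charge, and N7 at the far end carries the formal minus charge. Beside it stands the alkene `COC([CH:5]=[C:1](C)C)OC`. C5-C1 is its double bond. C1 carries two methyl groups, and C5 carries one hydrogen and a carbon with two methoxy groups on it.

As drawn, from left to right, this step is a 1,3-dipolar cycloaddition of an azide to an alkene.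

Now the right side of the scheme. Two bonds form, N9-C5 and N7-C1. N6 gets no new partner. The new ring has five atoms: C5, N9, N6, N7 and C1. N9 keeps its methyl group, and C1 keeps both of its methyl groups. In the drawing, N9-N6 drops to a single bond, and C5-C1 drops to a single bond.

Two things to keep in mind when reading the numbers. Unless something else is named, an energy here is an electronic energy at B3LYP-D3(BJ)/def2-SVP in the gas phase and a barrier is counted from the complex of the two partners. By bond order is meant the Wiberg bond order in the IAO basis.

The pairs to watch are N9 with C5 and N7 with C1: once 3% of the stretch of the path in which the bonds change lies behind, the electronic energy at B3LYP-D3(BJ)/def2-SVP in the gas phase has come to 12.4 kcal/mol above the complex of the two partners; N9-C5 measures 2.49 Å (bond order 0.06), N7-C1 measures 2.59 Å (0.05).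

On the way to N9-C5 and N7-C1, where does the transition state lie? The transition state comes at 41% of the stretch of the path in which the bonds change. How high is the pass on the way to the ring through C5 and C1? The calculation finds a barrier of 20.7 kcal/mol at B3LYP-D3(BJ)/def2-SVP in the gas phase, in electronic energy, above the complex of the two partners. Beside it stands a barrier of 24.5 kcal/mol at ωB97M-V/def2-TZVP//B3LYP-D3(BJ)/def2-SVP in the gas phase, in electronic energy, above the complex of the two partners. How far have N9-C5 and N7-C1 come at the transition state? The two forming bonds have made 33% of their change in bond order at the transition state, on average: by that measure (under 40% early, over 60% late) it is early; where it lies on the way, in per cent of the stretch, is another measure. Along the path the bonds change in one stage.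

Back to the pairs N9 with C5 and N7 with C1 on the far side of the pass: once 97% of the stretch of the path in which the bonds change lies behind, the electronic energy at B3LYP-D3(BJ)/def2-SVP in the gas phase has come to 12.2 kcal/mol below the complex of the two partners; N9-C5 measures 1.58 Å (bond order 0.90), N7-C1 measures 1.60 Å (0.90).

From the point at 97% of that stretch the energy has 10.3 kcal/mol yet to fall to the minimum at the product end of the path. The whole step comes out at a reaction energy of -22.5 kcal/mol at B3LYP-D3(BJ)/def2-SVP in the gas phase, in electronic energy, between the minima at the two ends of the path.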